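The question is which bonds change between the labelled atoms of `C[O:8][C@H:9](C)[C@@:6](C)(N)[CH:1](C)C>>C[O:8][C@@:6](C)(N)[C@H:9](C)[CH:1](C)C`, and what sits at those atoms. The steps classed with this one are steps that start from one molecule, taken from two public data sets and computed anew; they share one pattern of bonds with it: a carbon-carbon bond forms, a carbon-oxygen bond forms, a carbon-carbon bond breaks and a carbon-oxygen bond breaks. The class takes in which changing bonds share an atom and leaves out all else in a structure; in size the members go up to 10 non-hydrogen atoms.

C9 carries a methoxy group through O8, a methyl group and one hydrogen. C6, bonded to C9, carries an amino group, a methyl group and C1, and has no hydrogen. C1 is the methine carbon of an isopropyl group, with two methyl groups and one hydrogen, and its one link to the rest of the molecule is to C6. O8 and C1 stand on neighbouring carbons, O8 on C9 and C1 on C6. The reactant is an open-chain ether and primary amine in one molecule, with no ring, no multiple bond and no formal charge.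

Four bonds change in the step. C6-C1 breaks and C9-O8 breaks. C9-C1 forms and C6-O8 forms. C1 exchanges C6 for C9 as its partner, and O8 exchanges C9 for C6. At the saddle point, C1, C6, C9 and O8 form a ring of four atoms. In the product, the new C6-O8 bond gives C6 the methoxy group along with its amino and methyl groups, and the new C9-C1 bond gives C9 the isopropyl group along with its methyl group and its hydrogen.

Both barriers count from the minimum at the reactant end of the path, at B3LYP-D3(BJ)/def2-SVP in the gas phase, with geometries and harmonic frequencies of that level; in this class one molecule passes through the saddle point. To the electronic barrier is added the change in zero-point energy, the energy that a molecule's vibrations keep even at absolute zero. This step's barrier goes from 81.8 kcal/mol in electronic energy to 76.6 kcal/mol with zero-point energy: by -5.2 kcal/mol. 92 of this class's steps give a median correction of -4.3 kcal/mol; their middle four fifths span -5.2 kcal/mol to -3.1 kcal/mol; the step told here lies at the lower end of that range. An estimate for a further step of the class: its electronic barrier with 4.3 kcal/mol taken off, give or take 1.2 kcal/mol; at least four counted steps in five bear that out. On this step the rule predicts 77.5 kcal/mol, the calculation finds 76.6 kcal/mol, 0.9 kcal/mol away, inside the margin. B3LYP-D3(BJ)/def2-SVP puts this step's electronic barrier too low: on the same geometries ωB97M-V/def2-TZVP gives 89.7 kcal/mol.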